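`O=c1o[cH:9][cH:5][cH:6][c:2]1F.C[C:4]#[C:8]c1ccccc1`

Fluorine sits on C2 and the ring oxygen on C9, the two pyrone carbons that gain new bonds in `O=c1o[cH:9][cH:5][cH:6][c:2]1F.C[C:4]#[C:8]c1ccccc1>>C[C:4]1=[C:8](c2ccccc2)[C@@H:9]2OC(=O)[C@@:2]1(F)[CH:6]=[CH:5]2`. The step drawn here, read from left to right, is a Diels-Alder reaction of a 2-pyrone with an alkyne.

What stands on the left-hand side? The pyrone `O=c1o[cH:9][cH:5][cH:6][c:2]1F` has a ring of six atoms: five carbons and one oxygen. Its carbonyl carbon stands between that oxygen and C2, and each of C9, C5 and C6 carries one hydrogen. The alkyne `C[C:4]#[C:8]c1ccccc1` has a methyl group on C4 and a phenyl group on C8, the two carbons of its triple bond.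

What stands on the right-hand side? The product `C[C:4]1=[C:8](c2ccccc2)[C@H:9]2[CH:5]=[CH:6][C@:2]1(F)C(=O)O2` is one bicyclic molecule that holds every atom of both reactants. Three bridges join C2 to C9: the carbonyl carbon with the ring oxygen, then C6 with C5, then C4 with C8.

Which bonds are new, and which are gone? The product side has two new bonds: C2-C4 forms, and C9-C8 forms. No bond is gone from the drawing. In the pyrone ring as drawn with alternating bonds, C2-C6 drops to a single bond, C5-C9 drops to a single bond, and C6-C5 rises to a double bond. The C4-C8 triple bond drops to a double bond.

What surrounds the two ring-junction atoms in the product? C2 is bonded to fluorine, the carbonyl carbon, C6 and C4. C9 is bonded to hydrogen, the ring oxygen, C5 and C8. Both are drawn as stereocentres.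

All energies are electronic energies in the gas phase; reaction energies are differences between the separate, relaxed molecules of the two sides; both levels are run on one set of geometries, from B3LYP-D3(BJ)/def2-SVP. This step's reaction energy is -36.3 kcal/mol at B3LYP-D3(BJ)/def2-SVP and -39.7 kcal/mol at ωB97M-V/def2-TZVP: the reaction energy shifts by -3.4 kcal/mol. Over 389 counted steps of this class, shifts run from -3.2 kcal/mol to -1.2 kcal/mol in eight cases of ten, with a median of -2.1 kcal/mol; this step, one of those counted, lies under that span. Given a further step of the class, take 2.1 kcal/mol off its reaction energy at B3LYP-D3(BJ)/def2-SVP to estimate the one at ωB97M-V/def2-TZVP; 1.1 kcal/mol is the margin (how far that span reaches from its median); such a margin covers the move from one level to the other and says nothing of the error left at the second. Worked on this step, -36.3 kcal/mol less 2.1 kcal/mol makes -38.4 kcal/mol; the value computed at ωB97M-V/def2-TZVP is -39.7 kcal/mol, 1.3 kcal/mol away, outside the margin.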